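The bonds to be made in `CO/[CH:5]=[CH:4]/CCC/[CH:8]=[CH:7]/[CH:6]=[CH:9]/Cl>>CO[C@@H:5]1[C@H:4]2CCC[C@H:8]2[CH:7]=[CH:6][C@H:9]1Cl` are C8-C4 and C9-C5. No bond breaks outright: C8-C7, C6-C9 and C4-C5 each drop to a single bond, and C7-C6 rises to a double bond. The step drawn here, read from left to right, is an intramolecular Diels-Alder reaction. Three methylene groups link C4 to C8, so the product carries a five-membered ring fused to a six-membered ring, with the methoxy group on C5 and the chlorine on C9.

The saddle point, whose ring fusion is cis, and the minima on both sides were optimised at B3LYP-D3(BJ)/def2-SVP in gas phase; every other level named below is a single point on those geometries. How high is the barrier at the level of the geometry? What does the reaction energy come to there? And what does each other level give for these two quantities?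

Unless something else is named, barriers are counted from the reactant at its lowest located minimum and given in electronic energy, in the gas phase, at B3LYP-D3(BJ)/def2-SVP. For this step the calculation finds a barrier of 28.2 kcal/mol in electronic energy above the reactant at its lowest located minimum at B3LYP-D3(BJ)/def2-SVP in the gas phase. The same optimisation yields a reaction energy that comes to -30.9 kcal/mol in electronic energy between the reactant and the product, each at its lowest located minimum at B3LYP-D3(BJ)/def2-SVP in the gas phase.

The first single point changes the basis set alone and gives a barrier of 31.5 kcal/mol in electronic energy above the reactant at its lowest located minimum at B3LYP-D3(BJ)/def2-TZVP//B3LYP-D3(BJ)/def2-SVP in the gas phase. Beside it stands a reaction energy that comes to -24.9 kcal/mol in electronic energy between the reactant and the product, each at its lowest located minimum at B3LYP-D3(BJ)/def2-TZVP//B3LYP-D3(BJ)/def2-SVP in the gas phase. Going from B3LYP-D3(BJ)/def2-SVP to B3LYP-D3(BJ)/def2-TZVP//B3LYP-D3(BJ)/def2-SVP, in electronic energy in the gas phase, raises the barrier, counted from the reactant at its lowest located minimum, by 3.3 kcal/mol.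

Two other levels keep this basis set and change the functional. One of them has a barrier of 28.7 kcal/mol in electronic energy above the reactant at its lowest located minimum at PBE0-D3(BJ)/def2-TZVP//B3LYP-D3(BJ)/def2-SVP in the gas phase. Its value for the whole step is a reaction energy that comes to -34.7 kcal/mol in electronic energy between the reactant and the product, each at its lowest located minimum at PBE0-D3(BJ)/def2-TZVP//B3LYP-D3(BJ)/def2-SVP in the gas phase. Going from B3LYP-D3(BJ)/def2-SVP to PBE0-D3(BJ)/def2-TZVP//B3LYP-D3(BJ)/def2-SVP, in electronic energy in the gas phase, moves the barrier, counted from the reactant at its lowest located minimum, by 0.5 kcal/mol: the two values count as about the same.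

The other has a barrier of 35.6 kcal/mol in electronic energy above the reactant at its lowest located minimum at ωB97X-D/def2-TZVP//B3LYP-D3(BJ)/def2-SVP in the gas phase. For the step as a whole, it comes out with a reaction energy that comes to -32.3 kcal/mol in electronic energy between the reactant and the product, each at its lowest located minimum at ωB97X-D/def2-TZVP//B3LYP-D3(BJ)/def2-SVP in the gas phase. Going from B3LYP-D3(BJ)/def2-SVP to ωB97X-D/def2-TZVP//B3LYP-D3(BJ)/def2-SVP, in electronic energy in the gas phase, raises the barrier, counted from the reactant at its lowest located minimum, by 7.4 kcal/mol.

The remaining level differs in both functional and basis set, and the saddle point there stands at a barrier of 31.4 kcal/mol in electronic energy above the reactant at its lowest located minimum at M06-2X/6-311+G(d,p)//B3LYP-D3(BJ)/def2-SVP in the gas phase. The two ends of the step are separated by a reaction energy that comes to -34.4 kcal/mol in electronic energy between the reactant and the product, each at its lowest located minimum at M06-2X/6-311+G(d,p)//B3LYP-D3(BJ)/def2-SVP in the gas phase. Going from B3LYP-D3(BJ)/def2-SVP to M06-2X/6-311+G(d,p)//B3LYP-D3(BJ)/def2-SVP, in electronic energy in the gas phase, raises the barrier, counted from the reactant at its lowest located minimum, by 3.2 kcal/mol.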